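The groups next to the reacting atoms stand out in the drawing, `N#CC[N:2]=[N+:3]=[N-:6].CN(C)C(=O)[C:4]#[CH:7]>>CN(C)C(=O)[c:4]1[n:2](CC#N)[n:3][n:6][cH:7]1`: a cyano group on the methylene carbon that holds N2 of the azide, and a dimethylamide carbonyl on C4 of the alkyne. As drawn, from left to right, this step is a 1,3-dipolar cycloaddition of an azide to an alkyne.

The azide `N#CC[N:2]=[N+:3]=[N-:6]` is a chain of three nitrogens on that methylene carbon. N2 is the nitrogen bonded to the methylene carbon, N3 is the middle nitrogen with the formal plus charge, and N6 is the end nitrogen with the formal minus charge and no other neighbour. Past the methylene carbon stands the carbon-nitrogen triple bond of the cyano group, which takes no part in the bond changes drawn here.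

The alkyne `CN(C)C(=O)[C:4]#[CH:7]` has its triple bond C4-C7 at the end of the molecule. C4 carries the carbonyl carbon of the dimethylamide group, and C7 carries one hydrogen and nothing else. The carbonyl carbon holds its oxygen and the amide nitrogen with two methyl groups, and none of these atoms changes its bonds in the drawing.

Two bonds form, and each joins one end of the azide to one carbon of the alkyne. N2-C4 forms between the nitrogen with the methylene carbon and the carbon with the amide group. N6-C7 forms between the end nitrogen and the carbon with the hydrogen. The triple bond C4-C7 drops to a double bond. No bond breaks, and the product holds every atom of both molecules.

What is new in the product `CN(C)C(=O)[c:4]1[cH:7][n:6][n:3][n:2]1CC#N` is a five-membered ring of three nitrogens and two carbons. N2 now bears C4 as well as the methylene carbon, so the amide group and the cyano-bearing group stand on neighbouring ring atoms. C7 now bears N6 and its hydrogen.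

Counted from the separated molecules; in this class two molecules meet at the saddle point; all at B3LYP-D3(BJ)/def2-SVP, geometries and harmonic frequencies too, as ideal gases at 298.15 K and 1 atm each. Added here are the changes in zero-point energy and thermal enthalpy and the entropy term, which is minus the temperature times the change in entropy. The barrier goes from 7.7 kcal/mol in electronic energy to 21.8 kcal/mol in free energy: by +14.1 kcal/mol. The entropy term alone comes to +13.7 kcal/mol: at the saddle point two molecules move as one unit, and free motion has turned into vibration. Four in five of 132 counted reactions of the class show a correction from +11.5 kcal/mol to +14.1 kcal/mol, median +12.4 kcal/mol; here it lies at the upper end of that range. What to try on a further reaction of the class: add 12.4 kcal/mol, allow a margin of 1.7 kcal/mol; at least four cases in five stayed inside that. 7.7 kcal/mol plus 12.4 kcal/mol makes 20.1 kcal/mol; computed: 21.8 kcal/mol; the gap, 1.7 kcal/mol, lies inside the margin.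

How often such an estimate holds was counted on some computed cases of the class; for further cases it may hold less often.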